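In `C=C/[CH:2]=[N+:6](/C)[O-:9].CO/[CH:1]=[CH:4]/C#N>>C=C[C@H:2]1[N:6](C)[O:9][C@@H:4](C#N)[C@@H:1]1OC`, two bonds have to be made, C2-C1 and O9-C4. No bond is broken as drawn; C2-N6 drops to a single bond and C1-C4 drops to a single bond. The step drawn here, read from left to right, is a 1,3-dipolar cycloaddition of a nitrone to an alkene. The product holds a five-membered ring of C2, N6, O9, C4 and C1, with the vinyl group on C2, the methyl group on N6, the cyano group on C4 and the methoxy group on C1. At the saddle point the reacting atoms form a ring of five atoms, in the exo arrangement with the cyano group as the reference group. The saddle point and the minima on both sides were optimised at B3LYP-D3(BJ)/def2-SVP in the gas phase, and each further level named below is a single point on those geometries.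

Two questions stand open. How high is the barrier at the geometry's own level? And how far does the number differ from level to level while the structures stay as they are?

Unless something else is named, an energy here is an electronic energy at B3LYP-D3(BJ)/def2-SVP in the gas phase and a barrier is counted from the separated molecules. The calculation finds a barrier of 15.9 kcal/mol at B3LYP-D3(BJ)/def2-SVP in the gas phase, in electronic energy, above the separated molecules for this step. The ring closure comes with a -12.3 kcal/mol reaction energy at B3LYP-D3(BJ)/def2-SVP in the gas phase, in electronic energy, between the separate, relaxed molecules of the two sides.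

The next level keeps the basis set and the functional and leaves out the dispersion term. Those structures now yield a barrier of 24.7 kcal/mol at B3LYP/def2-SVP//B3LYP-D3(BJ)/def2-SVP in the gas phase, in electronic energy, above the separated molecules. The ring closure comes out as a -5.5 kcal/mol reaction energy at B3LYP/def2-SVP//B3LYP-D3(BJ)/def2-SVP in the gas phase, in electronic energy, between the separate, relaxed molecules of the two sides. Against the geometry's own level, in electronic energy in the gas phase, the change from B3LYP-D3(BJ)/def2-SVP to B3LYP/def2-SVP//B3LYP-D3(BJ)/def2-SVP raises the barrier, counted from the separated molecules, by 8.8 kcal/mol.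

The following level restores the dispersion term and replaces the basis set. This single point delivers a barrier of 21.6 kcal/mol at B3LYP-D3(BJ)/def2-TZVP//B3LYP-D3(BJ)/def2-SVP in the gas phase, in electronic energy, above the separated molecules. For the two ends of the step there is a -6.8 kcal/mol reaction energy at B3LYP-D3(BJ)/def2-TZVP//B3LYP-D3(BJ)/def2-SVP in the gas phase, in electronic energy, between the separate, relaxed molecules of the two sides. In electronic energy in the gas phase, the change from B3LYP-D3(BJ)/def2-SVP to B3LYP-D3(BJ)/def2-TZVP//B3LYP-D3(BJ)/def2-SVP raises the barrier, counted from the separated molecules, by 5.7 kcal/mol.

The final level retains that basis set and replaces the functional. Here the step has a barrier of 18.9 kcal/mol at PBE0-D3(BJ)/def2-TZVP//B3LYP-D3(BJ)/def2-SVP in the gas phase, in electronic energy, above the separated molecules. Its two ends are separated by a -15.2 kcal/mol reaction energy at PBE0-D3(BJ)/def2-TZVP//B3LYP-D3(BJ)/def2-SVP in the gas phase, in electronic energy, between the separate, relaxed molecules of the two sides. In electronic energy in the gas phase, the change from B3LYP-D3(BJ)/def2-SVP to PBE0-D3(BJ)/def2-TZVP//B3LYP-D3(BJ)/def2-SVP raises the barrier, counted from the separated molecules, by 3.0 kcal/mol.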